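In `CC(=O)[C:5]#[N+:3][O-:7]` an acetyl group sits on C5, which is tied to N3, and N3 carries the terminal oxygen O7. In `[CH2:4]=[CH:9]SCC` the ethylthio group sits on C9, while C4 is an unsubstituted methylene end. The product `CCS[C@H:9]1[CH2:4][C:5](C(C)=O)=[N:3][O:7]1` is a ring of five atoms as drawn. C5-C4 forms and O7-C9 forms in the same step, C4-C9 drops to a single bond, C5-N3 drops from a triple to a double bond, and at the transition state the reacting atoms form a ring of five atoms.

The forecaster reasoned that the acetyl group would pull electron density out of the three-atom partner and make it the better acceptor. It reasoned that the sulfur lone pair would push density toward the terminal alkene carbon. From such a pairing one would expect a barrier below that of an unsubstituted pair. The forecaster thought that a price would still be due for bending the linear partner and pyramidalising the alkene carbons. For the reaction energy, the forecaster argued that two pi bonds would be traded for two sigma bonds, which should release a great deal of energy. It expected the acetyl group to conjugate with the new imine.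

A convention comes before any height: unless something else is named, an energy here is an electronic energy at ωB97M-V/def2-TZVP on geometries from B3LYP-D3(BJ)/def2-SVP in the gas phase, and a barrier is counted from the separated molecules. The saddle point then stands at a barrier of 7.2 kcal/mol in electronic energy above the separated molecules at ωB97M-V/def2-TZVP//B3LYP-D3(BJ)/def2-SVP in the gas phase. On this height, the blind forecast of 12.0 kcal/mol for the barrier in electronic energy above the separated molecules at ωB97M-V/def2-TZVP//B3LYP-D3(BJ)/def2-SVP in the gas phase lies 4.8 kcal/mol over the calculated value. The blind forecast of -42.0 kcal/mol for the reaction energy in electronic energy between the separate, relaxed molecules of the two sides at ωB97M-V/def2-TZVP//B3LYP-D3(BJ)/def2-SVP in the gas phase lies 13.0 kcal/mol over the calculated value.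

The same saddle point can be quoted in other kinds of energy. Zero-point energy is the vibrational energy that a molecule keeps even in its lowest vibrational state. Adding it changes the count as follows: going from electronic energy to electronic energy with zero-point energy at B3LYP-D3(BJ)/def2-SVP in the gas phase moves the barrier, counted from the separated molecules, by 0.7 kcal/mol, which counts as about the same. For the next kind, going from electronic energy to enthalpy at B3LYP-D3(BJ)/def2-SVP in the gas phase moves the barrier, counted from the separated molecules, by 0.4 kcal/mol, which counts as about the same. The step to free energy is of another size: going from electronic energy to free energy (harmonic, 1 atm) at B3LYP-D3(BJ)/def2-SVP in the gas phase raises the barrier, counted from the separated molecules, by 13.0 kcal/mol. The result is a barrier of 20.2 kcal/mol in free energy (harmonic, 1 atm) above the separated molecules at ωB97M-V/def2-TZVP//B3LYP-D3(BJ)/def2-SVP in the gas phase. With the low modes treated differently, the calculation gives a barrier of 21.1 kcal/mol in free energy (low modes after Grimme, 1 atm) above the separated molecules at ωB97M-V/def2-TZVP//B3LYP-D3(BJ)/def2-SVP in the gas phase. Changing the standard state of that last quantity leaves a barrier of 19.3 kcal/mol in free energy (low modes after Grimme, 1 M) above the separated molecules at ωB97M-V/def2-TZVP//B3LYP-D3(BJ)/def2-SVP in the gas phase.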